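At the reactant end of the path, before any bond has started to change, the two molecules of `COC(=O)[c:6]1[n:1][cH:11][cH:7][n:5][n:3]1.CC(=O)[C:4](C)=[CH2:9]>>COC(=O)[C@:6]12[N:1]=[CH:11][C@H:7]([N:5]=[N:3]1)[CH2:9][C@:4]2(C)C(C)=O` are still separate. The step drawn here, read from left to right, is a Diels-Alder reaction of an azine with an alkene.

The azine `COC(=O)[c:6]1[n:1][cH:11][cH:7][n:5][n:3]1` is an unsaturated six-membered ring of three nitrogen atoms and three carbon atoms. Going round the ring, the atoms run C6, N1, C11, C7, N5, N3 and back to C6. C6 stands between the two ring nitrogens N1 and N3, carries the methyl ester group and has no hydrogen. C7 carries one hydrogen and has N5 and C11 as its ring neighbours. C11 also carries one hydrogen. C6 and C7 are the reacting carbons of the ring, and on either way round they are separated by two ring atoms: N1 and C11 on one side, N3 and N5 on the other. The alkene `[CH2:9]=[C:4](C)C(C)=O` has its double bond between C4 and C9. C9 is a methylene end with two hydrogens. C4 carries a methyl group and an acetyl group, so the carbonyl carbon of the ketone is joined directly to C4.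

Two bonds form in this step. C6-C4 forms between the ester-bearing ring carbon and the alkene carbon that holds the methyl and acetyl groups. C7-C9 forms between the ring carbon that holds a hydrogen and the methylene end. No bond breaks as drawn, but the bonds among the remaining atoms are redrawn. C4-C9 drops to a single bond. Around C6, C6-N1 drops to a single bond and C6-N3 drops to a single bond. Around C7, N5-C7 drops to a single bond and C11-C7 drops to a single bond. N3-N5 rises to a double bond, and N1-C11 rises to a double bond.

The product `COC(=O)[C@@:6]12[N:1]=[CH:11][C@@H:7]([CH2:9][C@:4]1(C)C(C)=O)[N:5]=[N:3]2` is bicyclic. C6 and C7 are its bridgeheads, and three bridges of two atoms each join them: N1 and C11, N3 and N5, C4 and C9. C6 now has four neighbours other than hydrogen: N1, N3, C4 and the ester carbon. C4, next to it, also has four: C6, C9, the methyl carbon and the acetyl carbon. The ester group and the acetyl group therefore sit on adjacent carbons.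

At B3LYP-D3(BJ)/def2-SVP in the gas phase: electronic energies, counted from the complex of the two partners; a bond's progress is the share made of its change in Wiberg bond order between the path's two ends. 22.0 kcal/mol up to the saddle point, +0.6 kcal/mol from end to end of the path. At the saddle point C6-C4 measures 2.39 Å (bond order 0.26) and C7-C9 measures 1.96 Å (bond order 0.51). The 210 steps of its class, computed alike, have a median of 42% for how far the two forming bonds have come at the saddle point, and eight of ten lie between 39% and 44%; here it is 42% on the mean: this step lies inside that span. Cut in two at their median reaction energy, -7.0 kcal/mol, these steps part so: the more downhill half has its saddle points at a median of 41%, the other half at 43%: in this class the bonds have come less far at the saddle points of the more downhill steps; this step is of the less downhill half. The 87 classes computed alike, cut in three by their median reaction energies: in the most downhill third (-107.9 kcal/mol to -31.5 kcal/mol) the classes' saddle points lie at a median of 27%, in the middle third at 39%, in the third at the uphill end (-9.5 kcal/mol to +39.7 kcal/mol) at 51%; this step's class, at -7.0 kcal/mol, is of the last third; for related steps textbooks know this direction, the more downhill the earlier the saddle point, as the Hammond postulate. A next step of this step's class has 3 points to allow for around the class's median: eight of ten or more of its steps keep within that; less far the more downhill that next step is. For steps of this kind the more reliable ωB97M-V/def2-TZVP puts the reaction energy about 6 kcal/mol lower than B3LYP-D3(BJ)/def2-SVP does, which would make it about -5 kcal/mol for this step. In electronic energy the step is therefore downhill, not uphill. At ωB97M-V/def2-TZVP the median reaction energy for this step's class would be about -13 kcal/mol in place of -7.0 kcal/mol.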